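Look at the two molecules before anything else. The azide `CC(C)[N:6]=[N+:7]=[N-:3]` carries an isopropyl group on N6, while N3 at the other end carries nothing. The alkene `C[C:1](C)=[CH2:2]` has two methyl groups on C1 and only hydrogens on C2. The product `CC(C)[N:6]1[N:7]=[N:3][CH2:2][C:1]1(C)C` is a ring of five atoms. Which bonds must appear? N6-C1 forms and N3-C2 forms, and C1-C2 and N6-N7 each drop to a single bond.

What would you say about the height of the climb with no computer at hand? The forecaster reasoned that the isopropyl group does not help the azide accept electrons. It thought that the two methyl groups activate the alkene only weakly. It also expected the methyl groups on C1 and the isopropyl group on N6 to get in each other's way, so the climb should exceed that of an alkene with a single substituent. For the reaction energy, the forecaster reasoned that two pi bonds are traded for two sigma bonds, so energy should be released. It expected the release to be held back because the azide gives up its own stabilisation on entering the ring.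

Now you need a convention: the level is ωB97M-V/def2-TZVP//B3LYP-D3(BJ)/def2-SVP in the gas phase and the energies are given in electronic energy, unless something else is named; a barrier is counted from the separated molecules. For the saddle point the calculation finds a barrier in electronic energy above the separated molecules at ωB97M-V/def2-TZVP//B3LYP-D3(BJ)/def2-SVP in the gas phase that comes to 21.2 kcal/mol. On the climb, the blind forecast of 24.0 kcal/mol for the barrier in electronic energy above the separated molecules at ωB97M-V/def2-TZVP//B3LYP-D3(BJ)/def2-SVP in the gas phase lies 2.8 kcal/mol over the calculated value. The product side shows a reaction energy in electronic energy between the separate, relaxed molecules of the two sides at ωB97M-V/def2-TZVP//B3LYP-D3(BJ)/def2-SVP in the gas phase that comes to -29.0 kcal/mol. The blind forecast of -26.0 kcal/mol for the reaction energy in electronic energy between the separate, relaxed molecules of the two sides at ωB97M-V/def2-TZVP//B3LYP-D3(BJ)/def2-SVP in the gas phase lies 3.0 kcal/mol over the calculated value.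

Is that one value the barrier? It is one of several, so walk through the kinds of energy. To begin, going from electronic energy to electronic energy with zero-point energy at B3LYP-D3(BJ)/def2-SVP in the gas phase raises the barrier, counted from the separated molecules, by 1.1 kcal/mol. Next, going from electronic energy to enthalpy at B3LYP-D3(BJ)/def2-SVP in the gas phase moves the barrier, counted from the separated molecules, by 0.5 kcal/mol, which counts as about the same. Then comes the free energy, where going from electronic energy to free energy (harmonic, 1 atm) at B3LYP-D3(BJ)/def2-SVP in the gas phase raises the barrier, counted from the separated molecules, by 13.4 kcal/mol. The harmonic result is a barrier in free energy (harmonic, 1 atm) above the separated molecules at ωB97M-V/def2-TZVP//B3LYP-D3(BJ)/def2-SVP in the gas phase that comes to 34.6 kcal/mol.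

What is the treatment of low modes after Grimme? Each vibration's entropy is placed between that of a harmonic oscillator and that of a free rotor, the softer vibrations closer to the rotor, while zero-point energy and enthalpy stay harmonic. With it you get a barrier in free energy (low modes after Grimme, 1 atm) above the separated molecules at ωB97M-V/def2-TZVP//B3LYP-D3(BJ)/def2-SVP in the gas phase that comes to 35.1 kcal/mol. Changing the standard state as well leaves you with a barrier in free energy (low modes after Grimme, 1 M) above the separated molecules at ωB97M-V/def2-TZVP//B3LYP-D3(BJ)/def2-SVP in the gas phase that comes to 33.2 kcal/mol.

Last, keep the geometries and change the level: on the geometries optimised at B3LYP-D3(BJ)/def2-SVP, the saddle point's and those of the minima on both sides, the barrier in electronic energy above the separated molecules in the gas phase comes to 14.6 kcal/mol at B3LYP-D3(BJ)/def2-SVP, 13.7 kcal/mol at B3LYP-D3(BJ)/6-31G(d), 18.4 kcal/mol at ωB97X-D/def2-SVP, 22.9 kcal/mol at ωB97X-D/def2-TZVP and 21.2 kcal/mol at ωB97M-V/def2-TZVP. Against the geometry's own level, set against B3LYP-D3(BJ)/def2-SVP, B3LYP-D3(BJ)/6-31G(d)//B3LYP-D3(BJ)/def2-SVP moves the barrier, counted from the separated molecules, by 1.0 kcal/mol, which counts as about the same, both in electronic energy in the gas phase. With another functional, set against B3LYP-D3(BJ)/def2-SVP, ωB97X-D/def2-SVP//B3LYP-D3(BJ)/def2-SVP raises the barrier, counted from the separated molecules, by 3.8 kcal/mol, both in electronic energy in the gas phase. And with that functional's other basis, set against B3LYP-D3(BJ)/def2-SVP, ωB97X-D/def2-TZVP//B3LYP-D3(BJ)/def2-SVP raises the barrier, counted from the separated molecules, by 8.3 kcal/mol, both in electronic energy in the gas phase.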